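What barrier does the step `N#C[C:2]1=[CH:3][C@H:7]([SiH3:9])[CH:6]=[CH:5]1>>N#C[C:2]1=[CH:5][C@@H:6]([SiH3:9])[CH:7]=[CH:3]1` have at each level of theory applied to its saddle point, and how far do those barriers lie from the value at the level of the geometry?

Si9-C7 has to break and Si9-C6 has to form. In the reactant the silicon stands on C7, the one ring carbon that carries a hydrogen and a silyl group, and the five-membered ring runs through C2, C3, C7, C6 and C5. C6 and C7 are ring neighbours, which means that the silyl group ends up on the adjacent carbon. The double bonds of the ring have to move as well. C2-C3 drops to a single bond, and C6-C5 drops to a single bond. C7-C3 rises to a double bond, and C5-C2 rises to a double bond. The cyano group stays on C2 throughout, and the ring keeps its five members.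

The step drawn here, read from left to right, is a [1,5]-sigmatropic shift of a silyl group around a cyclopentadiene ring. The two sides of this step are mirror images of one molecule, which a drawing without stereo marks does not show: the step is degenerate.

The saddle point and the minima on both sides were optimised at B3LYP-D3(BJ)/def2-SVP in gas phase, and the other two levels are single points on those geometries. Three questions are open. How high is the barrier at the level of the geometry? What do the single points give for it? How far does each of them lie from the first value?

Unless something else is named, an energy here is an electronic energy at B3LYP-D3(BJ)/def2-SVP in the gas phase and a barrier is counted from the reactant at its lowest located minimum. The optimised saddle point carries a 13.6 kcal/mol barrier in electronic energy above the reactant at its lowest located minimum at B3LYP-D3(BJ)/def2-SVP in the gas phase. The first single point on these structures gives a 13.7 kcal/mol barrier in electronic energy above the reactant at its lowest located minimum at B3LYP-D3(BJ)/6-31G(d)//B3LYP-D3(BJ)/def2-SVP in the gas phase. The second single point gives a 13.5 kcal/mol barrier in electronic energy above the reactant at its lowest located minimum at ωB97X-D/def2-SVP//B3LYP-D3(BJ)/def2-SVP in the gas phase.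

Now the two ends of the step. The optimised minima give a reaction energy of 0.0 kcal/mol in electronic energy between the reactant and the product, each at its lowest located minimum at B3LYP-D3(BJ)/def2-SVP in the gas phase. The first single point returns a reaction energy of 0.0 kcal/mol in electronic energy between the reactant and the product, each at its lowest located minimum at B3LYP-D3(BJ)/6-31G(d)//B3LYP-D3(BJ)/def2-SVP in the gas phase. The second brings a reaction energy of 0.0 kcal/mol in electronic energy between the reactant and the product, each at its lowest located minimum at ωB97X-D/def2-SVP//B3LYP-D3(BJ)/def2-SVP in the gas phase.

How far, then, does each single-point barrier lie from the barrier at the level of the geometry? Taking the levels in the same order, set against B3LYP-D3(BJ)/def2-SVP, B3LYP-D3(BJ)/6-31G(d)//B3LYP-D3(BJ)/def2-SVP moves the barrier, counted from the reactant at its lowest located minimum, by 0.1 kcal/mol: the two values count as about the same; both barriers are in electronic energy in the gas phase. For the remaining level, set against B3LYP-D3(BJ)/def2-SVP, ωB97X-D/def2-SVP//B3LYP-D3(BJ)/def2-SVP moves the barrier, counted from the reactant at its lowest located minimum, by 0.1 kcal/mol: the two values count as about the same; both barriers are in electronic energy in the gas phase.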